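Start with the bonds to be made and broken, and read their atom labels off this drawing: `Cl[C:6]1=[CH:4][CH:1]=[CH:7]C1.C=C[CH:2]=[O:3]>>C=C[C@@H:2]1[C@@H:7]2C[C@@:6](Cl)([CH:4]=[CH:1]2)[O:3]1`. The step drawn here, read from left to right, is a hetero-Diels-Alder reaction of a diene with a heterodienophile. Which bonds do you have to make? C7-C2 forms, joining carbon to carbon, and C6-O3 forms, joining carbon to oxygen. You can see that C7 and C6 are the two ends of the diene, while C2 and O3 are the two atoms of the carbonyl group. Does any link between two atoms vanish altogether? No: what you lose here is double-bond drawing. C2-O3 drops to a single bond. What happens inside the five-membered ring? C4-C6 and C7-C1 each drop to a single bond, and C1-C4 rises to a double bond. Now look at each molecule in turn. On the left, `Cl[C:6]1=[CH:4][CH:1]=[CH:7]C1` is a five-membered carbon ring with two double bonds, and `C=C[CH:2]=[O:3]` is a small aldehyde. On the right you have one molecule, `C=C[C@H:2]1[O:3][C@:6]2(Cl)[CH:4]=[CH:1][C@H:7]1C2`, with two rings: a six-membered ring holding the oxygen, and a one-carbon bridge across it. What sits at the reacting atoms? C6 bears a chlorine and C2 a vinyl group, and the methylene carbon of the bridge spans C6 and C7. The geometries, the harmonic frequencies and the energies all come from one level, B3LYP-D3(BJ)/def2-SVP in the gas phase; throughout this class two molecules become one; for both reaction energies the reactant side's energy is taken off the product side's: a difference between the separate, relaxed molecules of the two sides; 298.15 K, every species an ideal gas at 1 atm. This step's reaction energy: -6.8 kcal/mol in electronic energy, 11.4 kcal/mol in free energy; the correction is +18.2 kcal/mol. Two molecules end as one, so free motion has turned into vibration: the entropy term alone comes to +15.1 kcal/mol; beside the entropy term stands +3.1 kcal/mol of zero-point energy and thermal enthalpy. Over 22,021 computed steps of every class in which two molecules become one (up to 28 non-hydrogen atoms), the corrections have their median at +18.1 kcal/mol; +16.1 kcal/mol to +19.7 kcal/mol holds four in five; without a class to go by, the estimate is the electronic reaction energy plus 18.1 kcal/mol, give or take 2.0 kcal/mol. That count is mostly of cycloadditions, though, and a whole class of any kind can lie outside its margin, often at about 15 kcal/mol. Within the class, over 648 counted steps, the correction has its median at +18.7 kcal/mol; +17.1 kcal/mol to +19.4 kcal/mol holds four of five; this step's own correction lies inside that range. The reaction energy in free energy of a further step of this class is estimated by its electronic reaction energy plus 18.7 kcal/mol, the margin being 1.6 kcal/mol, that range's farthest reach from its median; such a margin covers the correction alone and says nothing of how accurate either reaction energy is. On this step, by the count of molecules alone, -6.8 kcal/mol plus 18.1 kcal/mol gives 11.3 kcal/mol, 0.1 kcal/mol from the computed 11.4 kcal/mol: inside the count's margin of 2.0 kcal/mol. The class's rule, worked likewise: -6.8 kcal/mol plus 18.7 kcal/mol gives 11.9 kcal/mol, 0.5 kcal/mol from the computed 11.4 kcal/mol, inside the class's margin of 1.6 kcal/mol; of the two the rule by the count of molecules lands nearer.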